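`C[CH:6](/[C:4](N)=[CH:10]/O)[NH2:8]>>C/[CH:6]=[C:4](/N)[CH:10](O)[NH2:8]` goes up on the left of the board, and we start with its four named atoms. C6 is a saturated carbon: it carries a methyl group, one hydrogen, the amino nitrogen N8, and a single bond to C4. C4 is one end of a carbon-carbon double bond and bears an amino group of its own, whose nitrogen has no label. C10 is the other end of the double bond; it carries one hydrogen and a hydroxyl group. N8 is the nitrogen of a primary amino group, with two hydrogens, and at the start its one bond to carbon goes to C6. The molecule, then, is an enol with an amino group on the inner alkene carbon and a second amino group on the neighbouring saturated carbon.

`N/[N:1]=[N:11]/[CH2:2]O>>[NH2+]=[N:1][NH:11][CH-:2]O` goes on the right. Here too four atoms are named, and one of them is a hydrogen, which has no label in the drawing. C2 is a saturated carbon with a hydroxyl group, two hydrogens, of which H2 is one, and a single bond to N11. N11 is doubly bonded to N1, and N1 carries a terminal amino group. We are looking at a chain of three nitrogens that ends in a hydroxymethyl group.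

Now the changes on the left. N8-C10 forms and C6-N8 breaks: the amino group leaves the saturated carbon and arrives at the hydroxyl-bearing alkene carbon. C4-C10 drops to a single bond. C6-C4 rises to a double bond. The four reacting atoms C6, C4, C10 and N8 close a ring of four at the saddle point. At the end C10 is a saturated carbon holding hydroxyl, amino and hydrogen at once, which was not there at the start, and the alkene now lies between C6 and C4, with the methyl group on one end and the unlabelled amino group on the other. Every hydrogen stays on the atom that held it.

On the right, N11-H2 forms and C2-H2 breaks: the hydrogen steps from carbon to the nitrogen next door. N1-N11 drops to a single bond, and it lies outside the ring of three that C2, N11 and H2 make at the saddle point. The product as drawn has a negative charge on C2, which keeps one hydrogen and its hydroxyl group, and a positive charge on the terminal nitrogen, now drawn with a double bond to N1. N11 carries a hydrogen that it lacked at the start.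

Side by side, both are shifts within one chain: a group leaves one atom and lands on another atom of the same molecule, and a double bond is redrawn. Both molecules carry a hydroxyl group on a carbon of the reacting set, and both carry an unlabelled primary amino group. They are unalike in much. The migrating group on the left is an amino group going from one end of a three-carbon unit to the other; on the right it is a single hydrogen going to the adjacent atom. The left backbone is carbon, the right one is a run of nitrogens. The left product is drawn neutral, the right product with separated formal charges. The rings at the saddle points have four and three members.

Sorting the two by who moves, in the second reaction a hydrogen is among the atoms whose bonds form or break, in the first reaction none is; both start from one molecule and end as one. The level is ωB97M-V/def2-TZVP on geometries from B3LYP-D3(BJ)/def2-SVP in the gas phase throughout; each barrier is counted from the minimum at the reactant end of the path. A frequency calculation at B3LYP-D3(BJ)/def2-SVP gives the zero-point and thermal terms; the temperature is 298.15 K. For the first reaction, in kcal/mol: 71.1 in electronic energy, 69.1 with zero-point energy, 68.6 as an enthalpy, 69.9 as a free energy (harmonic, 1 atm), 69.8 as a free energy (low modes after Grimme, 1 M). From electronic energy to free energy, the second reaction's barrier in kcal/mol reads 66.2 (electronic energy), 62.4 (zero-point energy added), 62.2 (enthalpy), 62.5 (free energy, harmonic, 1 atm), 62.5 (free energy, low modes after Grimme, 1 M). Moving the standard state from 1 atm to 1 M leaves both free-energy barriers as they are: in each reaction one species goes in and one saddle point comes out. Apart from the standard state, the last step moves the first reaction's barrier by -0.1 and the second's by 0.0 kcal/mol: the low modes' treatment after Grimme.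

For the amino shift on the left and the hydrogen shift on the right, in electronic energy the first reaction's barrier is the higher by 4.9 kcal/mol, in free energy (low modes after Grimme, 1 M) by 7.3 kcal/mol: the gap has grown by 2.4 kcal/mol. The amino shift has many relatives that close the same kind of ring: among the 2,894 reactions from one molecule with no hydrogen among the atoms whose bonds form or break, whose changing bonds close a ring of four, the zero-point step has a median of -1.9 and its first and last tenth at -3.3 and -0.8 kcal/mol: the first reaction's, -2.0 kcal/mol, lies between these two tenths. Carbon-to-nitrogen hydrogen shifts form a family too: among the 624 reactions from one molecule, where a hydrogen goes from carbon to nitrogen, the zero-point step has a median of -3.9 and its first and last tenth at -4.9 and -3.1 kcal/mol: the second reaction's, -3.8 kcal/mol, lies between these two tenths. Placing the hydrogen shift beside the amino shift, we find that zero-point energy shifts the second reaction's barrier by -3.8 and the first reaction's by -2.0 kcal/mol; 1.8 kcal/mol lies between the two steps, and the lower one is the second reaction's. Counting bonds to hydrogen off the drawings, we get ten on the left, namely three on methyl, one on each of two carbons, two on each amino group and one on hydroxyl, and five on the right, two on the amino group, two on carbon and one on hydroxyl; above 2,500 cm-1 the first reaction has ten modes in the reactant and ten at the saddle point, the second five and four; in both the first count equals the number of bonds to hydrogen atoms. With C2-H2 the bond that breaks in the hydrogen shift, of the two zero-point steps the modes above 2,500 cm-1 give -1.3 in the first reaction and -4.9 kcal/mol in the second, 3.6 kcal/mol apart, the lower in the second reaction; all other modes together give -0.7 in the first and +1.1 kcal/mol in the second. Pairing a hydrogen on the move with an amino group on the move, we note that as in 79 of 100 pairs of this kind, the reaction with a hydrogen among the atoms whose bonds form or break has the lower zero-point step. The modes above 2,500 cm-1 are the stretches of the bonds to hydrogen; in the second reaction the hydrogen whose bond breaks has no such stretch at the saddle point, and that stretch's zero-point energy comes off the barrier.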